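How high is the barrier for swinging the chlorinated ring on this furopyridine around its bond to the core? Start with the drawing.

`Nc1c2c(oc1C(CC)=O)[n:7][c:8](-[c:3]1[cH:1]ccc[c:9]1[Cl:6])[c:4](c2)-[c:5]1ccc(c[cH:2]1)Cl`

The neural network potential OrbMol v2 produced geometries and energies.

Reading the structure, I see a furan fused to a pyridine. The furan half carries a propanoyl group and an amino group. The pyridine half carries two aryl rings on neighbouring carbons: C8, which sits beside ring nitrogen N7, holds the moving chlorophenyl ring through C3-C8, and C4 holds a para-chlorophenyl ring through C4-C5.

No bond forms or breaks: this is the passage of two joined aromatic rings through a common plane.

Of the four atoms beside the axis, C4 bears an aryl ring, N7 is bare, C9 bears a chlorine and C1 bears a hydrogen.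

The drawing leaves several things open. Which atom faces which as the ring goes through? How tight does the contact around N7 get? What happens to the length of the axis bond? Does the para-chlorophenyl ring on C4 join in? Do the two ends come out level in energy?

Only this passage was computed, not the one that brings C9 past C4.

Take the shape first. At the top of the barrier the twist about C3-C8 comes to 0°; it is about 70° in the starting form and about 70° in the final form. At the top of the barrier C9 faces N7 and C1 faces C4. At the top of the barrier the torsion C9-C3-C8-C4 comes to 180°.

Next, the contacts. At the top of the barrier, where C9 meets N7, Cl6···N7 is down to 2.79 Å. Where C1 passes C4, the nearest approach is H1···C5 at 2.14 Å.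

Then the frame around the axis. At the top of the barrier C3-C8 comes to 1.51 Å; it is 1.49 Å in the starting form and 1.49 Å in the final form. The angle C3-C8-C4 is 121° in the starting form, 126° at the top of the barrier and 121° in the final form.

And the neighbouring ring joins in. A turn about C4-C5 comes with the motion.

The potential was trained to match ωB97M-V in def2-TZVPD.

On to the energies.

Barriers start from the first minimum, in gas-phase electronic energy, if nothing else is said.

The climb costs a 14.0 kcal/mol barrier in electronic energy.

The barrier rests on a single initial conformer.

My notes also carry 14.8 kcal/mol as the free energy of activation at 298 K (low modes after Grimme). The end minus the start comes to 0.1 kcal/mol in electronic energy, and the two count as level. The free energy of the step at 298 K comes to 0.0 kcal/mol.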